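`O=C(C(F)(F)F)[C:3]1=[C:8](C(F)(F)F)[C@H:9]2CC[C@@H:7]1[C:2]2=[O:1]`

If I swap the group on C3 of this bridged ketone, what does that do to the barrier?

Begin with what both reactions share. Each starts from a bridged ketone whose carbonyl carbon C2 is bonded to C7 and to C9, with a double bond between C3 and C8 and a trifluoromethyl group on C8. The trifluoroacetyl member is drawn like this: `O=C(C(F)(F)F)[C:3]1=[C:8](C(F)(F)F)[C@H:9]2CC[C@@H:7]1[C:2]2=[O:1]>>[O+:1]#[C-:2].O=C(C(F)(F)F)[C:3]1=[CH:7]CC[CH:9]=[C:8]1C(F)(F)F`. The 3-fluorophenyl member is drawn like this: `Fc1cccc([C:3]2=[C:8](C(F)(F)F)[C@@H:9]3CC[C@H:7]2[C:2]3=[O:1])c1>>[O+:1]#[C-:2].Fc1cccc([C:3]2=[CH:7]CC[CH:9]=[C:8]2C(F)(F)F)c1`. Read across the arrow and you see the same events in both. C7-C2 breaks and C9-C2 breaks, C2-O1 rises to a triple bond, and C2 leaves with O1 as carbon monoxide. In the ring that stays behind, C7-C3 rises to a double bond, C8-C9 rises to a double bond, and C3-C8 drops to a single bond.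

What differs is the group on C3: trifluoroacetyl in one member, 3-fluorophenyl in the other. Look at where that group sits. C3 is bonded to C7, an atom that loses its bond to C2, and to C8, which is bonded to C9, the atom that loses the other bond to C2.

That leaves some open questions. How high is the barrier in each member? Does each breaking bond answer to the swap in the same way? What happens to the charges on C2, C7 and C9, and where does the step end?

Energies come next, and here the level is ωB97M-V/def2-TZVP//B3LYP-D3(BJ)/def2-SVP in the gas phase, energies are told in electronic energy and a barrier is measured from the reactant at its lowest located minimum, save where something else is named. In the calculation, from the 3-fluorophenyl member to the trifluoroacetyl member the barrier in electronic energy above the reactant at its lowest located minimum at ωB97M-V/def2-TZVP//B3LYP-D3(BJ)/def2-SVP in the gas phase goes down by 3.3 kcal/mol, from 37.8 kcal/mol to 34.5 kcal/mol.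

Now go to the transition state of each member. For everything on bonds and atoms from here on, charges are IAO charges and bond orders are Wiberg bond orders in the IAO basis, at B3LYP-D3(BJ)/def2-SVP. Take C7-C2, the bond at the atom beside C3. How far has it come? The share of its change in bond order that C7-C2 has made at the transition state of the trifluoroacetyl member, 46%, is smaller than that at the transition state of the 3-fluorophenyl member, 56%. Then turn to C9-C2, reached from C3 through C8: the share of its change in bond order that C9-C2 has made at the transition state of the trifluoroacetyl member, 72%, is larger than that at the transition state of the 3-fluorophenyl member, 58%. Now set the two bonds of one member against each other. At the transition state of the 3-fluorophenyl member, C9-C2 and C7-C2 are about equally far along, while C9-C2 is further along than C7-C2 at the transition state of the trifluoroacetyl member. Along the path as a whole, the transition state is central in both members.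

Next, the atoms. At the departing carbon, the charge on C2 at the transition state of the trifluoroacetyl member, 0.23 e, is more positive than that at the transition state of the 3-fluorophenyl member, 0.20 e. At the atom beside C3, the charge on C7 at the transition state of the trifluoroacetyl member, -0.07 e, is more positive than that at the transition state of the 3-fluorophenyl member, -0.11 e. At the remaining bridgehead, the charge on C9 at the transition state of the 3-fluorophenyl member, -0.10 e, and that at the transition state of the trifluoroacetyl member, -0.11 e, are about the same.

And where does the step end, once carbon monoxide and the ring have parted? The calculation has the reaction energy in electronic energy between the separate, relaxed molecules of the two sides at ωB97M-V/def2-TZVP//B3LYP-D3(BJ)/def2-SVP in the gas phase for the 3-fluorophenyl member, 8.1 kcal/mol, is higher than that for the trifluoroacetyl member, 4.9 kcal/mol.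

Does the progress of C7-C2 at the transition state go along with the barrier?

In this pair the lower barrier in electronic energy above the reactant at its lowest located minimum at ωB97M-V/def2-TZVP//B3LYP-D3(BJ)/def2-SVP in the gas phase goes with the smaller share of its change in bond order that C7-C2 has made at the transition state.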